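At the reactant end of the path two separate molecules lie side by side in a complex: `C/[N+:1]([O-:4])=[CH:3]/c1ccc(F)cc1`, in which N1 carries a methyl group, the oxide O4 and a double bond to C3, and `C/[CH:7]=[CH:2]/C=O`, whose alkene C2-C7 bears the aldehyde group on C2 and a methyl group on C7. The product is `C[N:1]1[O:4][C@@H:7](C)[C@H:2](C=O)[C@H:3]1c1ccc(F)cc1`, a saturated ring of five atoms as drawn. Reading reactants against product, C3-C2 forms and O4-C7 forms. C3-N1 drops to a single bond, and C2-C7 drops to a single bond as well. The reacting atoms form a ring of five atoms at the transition state, which is endo, with the enal s-cis.

The drawn structures leave several things open. Where along the path does the transition state lie? How high is it? Does the path have one stage or several? And how far has each of the two new bonds come at the top?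

Two conventions are needed to follow the path. On the bonds, by bond order is meant the Wiberg bond order in the IAO basis, by charge the IAO charge. On the energies, unless something else is named, an energy here is an electronic energy at B3LYP-D3(BJ)/def2-SVP in the gas phase, and a barrier is counted from the complex of the two partners.

The place to begin is the opening of the stretch, where the two distances between the partners are what there is to look at: at 4% of the stretch of the path in which the bonds change the electronic energy at B3LYP-D3(BJ)/def2-SVP in the gas phase is 4.6 kcal/mol above the complex of the two partners, with C3-C2 at 2.82 Å (bond order 0.04), O4-C7 at 2.38 Å (0.10).

The next thing to look for is the top of the profile. In the calculation, the transition state comes at 53% of the stretch of the path in which the bonds change, and judged by how far the bond changes have come, the transition state is central. The height comes out as a 15.2 kcal/mol barrier in electronic energy above the complex of the two partners at B3LYP-D3(BJ)/def2-SVP in the gas phase. A single-point energy on the same geometry gives a 16.0 kcal/mol barrier in electronic energy above the complex of the two partners at ωB97M-V/def2-TZVP//B3LYP-D3(BJ)/def2-SVP in the gas phase.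

With the summit located, the two new bonds can be set against each other there. At that point, O4-C7 is further along than C3-C2 at the transition state. A second measure is the position at which each bond reaches the midpoint of its own change: O4-C7 is half changed at 49% of the stretch of the path in which the bonds change, whereas C3-C2 is half changed at 67% of that stretch. As for the form of the profile, the path has a single stage.

What remains is the product side of the summit, where the carbon-carbon and carbon-oxygen contacts of the closing ring are again the quantities to inspect. The optimised path shows that at 75% of the stretch of the path in which the bonds change the electronic energy at B3LYP-D3(BJ)/def2-SVP in the gas phase is 9.3 kcal/mol above the complex of the two partners, with C3-C2 at 2.06 Å (bond order 0.57), O4-C7 at 1.56 Å (0.80).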